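`N#C[C:8]([C:7]1=[C:4]([CH3:3])CCC1)=[O:9]`

A five-membered ring holds C4 and C7, joined by a double bond. C4 bears the methyl carbon C3, which carries H3 and two further hydrogens. C7 bears C8, a carbonyl carbon with the oxygen O9 and a cyano group. The reaction as drawn is `N#C[C:8]([C:7]1=[C:4]([CH3:3])CCC1)=[O:9]>>N#C/[C:8](=[C:7]1\CCC[C:4]1=[CH2:3])[OH:9]`. As drawn, from left to right, this step is a [1,5] sigmatropic shift of hydrogen from a methyl group, cis to the carbonyl group, to the oxygen of an enone or enal, giving a dienol. H3-O9 forms and H3-C3 breaks. C3-C4 rises to a double bond and C7-C8 rises to a double bond, while C4-C7 drops to a single bond and C8-O9 drops to a single bond. The chain C3, C4, C7, C8, O9 links the carbon that gives up H3 to the oxygen that receives it.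

The forecaster reasoned that the barrier should arise from sharing H3 between C3 and O9 during the rehybridization of C3. The forecaster judged the dienol to be less stable than the conjugated carbonyl reactant, so the transition state should sit late. That transition state would have the carbon-hydrogen bond largely broken and the oxygen-hydrogen bond substantially formed. The forecaster pictured one cyclic array with no intermediate, so the two bond changes should progress in concert with neither clearly leading. The path should then run in one continuous stage through a single saddle.

Unless something else is named, barriers are counted from the minimum at the reactant end of the path and given in electronic energy, in the gas phase, at B3LYP-D3(BJ)/def2-SVP. By bond order is meant the Wiberg bond order in the IAO basis, by charge the IAO charge. The atoms to follow along the path are H3, C3 and O9. 8% of the way along the stretch of the path in which the bonds change, the electronic energy at B3LYP-D3(BJ)/def2-SVP in the gas phase lies 11.8 kcal/mol above the minimum at the reactant end of the path; H3-O9 measures 1.79 Å (bond order 0.06), H3-C3 measures 1.10 Å (0.86).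

Where does the transition state lie? 42% of the stretch of the path in which the bonds change lies before the transition state. At that saddle point the calculation shows a barrier that comes to 30.9 kcal/mol in electronic energy above the minimum at the reactant end of the path at ωB97M-V/def2-TZVP//B3LYP-D3(BJ)/def2-SVP in the gas phase. Beside it stands a barrier that comes to 28.1 kcal/mol in electronic energy above the minimum at the reactant end of the path at B3LYP-D3(BJ)/def2-SVP in the gas phase. The blind forecast of 34.0 kcal/mol for the barrier in electronic energy above the minimum at the reactant end of the path at B3LYP-D3(BJ)/def2-SVP in the gas phase was 5.9 kcal/mol too high. On the position of the saddle point, the blind forecast that the transition state would be late does not hold: early or late is judged here by the bond orders: on average the two forming and breaking bonds have come 53% of their way at the transition state (early under 40%, late over 60%), which makes it central; the place on the way, in per cent of the stretch, is a second measure.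

Do H3-C3 and H3-O9 change together or one after the other? H3-C3 and H3-O9 are about equally far along at the transition state. H3-C3 has made half of its change by 40% of the stretch of the path in which the bonds change; H3-O9 has made half of its change by 42% of that stretch. As to the sequence, the blind forecast that the two bonds would change together along the path is left without a verdict here. The forecast that the path would run in one stage holds: the path has a single stage.

Beyond the saddle point, the bonds to read are again H3-O9 and H3-C3. 50% of the way along the stretch of the path in which the bonds change, the electronic energy at B3LYP-D3(BJ)/def2-SVP in the gas phase lies 25.5 kcal/mol above the minimum at the reactant end of the path; H3-O9 measures 1.11 Å (bond order 0.58), H3-C3 measures 1.53 Å (0.26). From the point at 50% of that stretch the energy has 15.1 kcal/mol yet to fall to the minimum at the product end of the path. The calculation gives a 10.4 kcal/mol reaction energy in electronic energy between the minima at the two ends of the path at B3LYP-D3(BJ)/def2-SVP in the gas phase.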